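The bonds change in a ring of five atoms at the saddle point of `[CH2:2]=[N+:3]=[N-:4].c1coc(C[C:9]#[CH:8])n1>>c1coc(C[C:9]2=[CH:8][N:4]=[N:3][CH2:2]2)n1`, and that ring is made of C2, N3, N4, C8 and C9. On the left stands the diazo compound `[CH2:2]=[N+:3]=[N-:4]`: its carbon C2 is bonded to the central nitrogen N3, which bears the formal positive charge, and N3 is bonded to the end nitrogen N4, which bears the formal negative charge. Beside it stands the alkyne `[CH:8]#[C:9]Cc1ncco1`, whose triple bond C9-C8 has a hydrogen on C8 and, on C9, a methylene group leading to the oxazole ring. The step drawn here, read from left to right, is a 1,3-dipolar cycloaddition of a diazo compound to an alkyne. Reading the two sides against each other, two bonds form: C2-C9 and N4-C8. C2-N3 drops to a single bond. C9-C8 is drawn triple on the left and double on the right. In the product `[CH:8]1=[C:9](Cc2ncco2)[CH2:2][N:3]=[N:4]1`, C2 keeps its two hydrogens and stands between N3 and C9, and C8 keeps its hydrogen and is bonded to N4.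

The saddle point and the minima on both sides were optimised at B3LYP-D3(BJ)/def2-SVP; each other level named below is a single point on those geometries. How high is the barrier of this step at the level of the geometry, and what number stands in its place at each of the other levels? What reaction energy goes with each level? The setting, unless another is named: electronic energy, B3LYP-D3(BJ)/def2-SVP, the gas phase, with a barrier measured from the separated molecules. The geometry's own level gives a barrier of 11.9 kcal/mol at B3LYP-D3(BJ)/def2-SVP in the gas phase, in electronic energy, above the separated molecules. The next single point yields a barrier of 11.1 kcal/mol at PBE0-D3(BJ)/def2-SVP//B3LYP-D3(BJ)/def2-SVP in the gas phase, in electronic energy, above the separated molecules. Three further single points use one functional with three basis sets. The first of them returns a barrier of 13.7 kcal/mol at M06-2X/6-31G(d)//B3LYP-D3(BJ)/def2-SVP in the gas phase, in electronic energy, above the separated molecules. The second returns a barrier of 15.4 kcal/mol at M06-2X/6-311+G(d,p)//B3LYP-D3(BJ)/def2-SVP in the gas phase, in electronic energy, above the separated molecules. The third comes to a barrier of 17.3 kcal/mol at M06-2X/def2-TZVP//B3LYP-D3(BJ)/def2-SVP in the gas phase, in electronic energy, above the separated molecules. The remaining single point, with another functional again, yields a barrier of 16.1 kcal/mol at ωB97X-D/6-311+G(d,p)//B3LYP-D3(BJ)/def2-SVP in the gas phase, in electronic energy, above the separated molecules.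

Now the reaction energies, taken through the levels in the same sequence. The geometry's own level gives a reaction energy of -56.7 kcal/mol at B3LYP-D3(BJ)/def2-SVP in the gas phase, in electronic energy, between the separate, relaxed molecules of the two sides. The next single point yields a reaction energy of -65.7 kcal/mol at PBE0-D3(BJ)/def2-SVP//B3LYP-D3(BJ)/def2-SVP in the gas phase, in electronic energy, between the separate, relaxed molecules of the two sides. The three basis sets then return a reaction energy of -62.2 kcal/mol at M06-2X/6-31G(d)//B3LYP-D3(BJ)/def2-SVP in the gas phase, in electronic energy, between the separate, relaxed molecules of the two sides, then a reaction energy of -55.8 kcal/mol at M06-2X/6-311+G(d,p)//B3LYP-D3(BJ)/def2-SVP in the gas phase, in electronic energy, between the separate, relaxed molecules of the two sides. The third of them comes to a reaction energy of -53.5 kcal/mol at M06-2X/def2-TZVP//B3LYP-D3(BJ)/def2-SVP in the gas phase, in electronic energy, between the separate, relaxed molecules of the two sides. The remaining single point yields a reaction energy of -58.9 kcal/mol at ωB97X-D/6-311+G(d,p)//B3LYP-D3(BJ)/def2-SVP in the gas phase, in electronic energy, between the separate, relaxed molecules of the two sides.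

How far does each barrier stand from the value at the geometry's own level? For the single point taken first, in electronic energy in the gas phase, the change from B3LYP-D3(BJ)/def2-SVP to PBE0-D3(BJ)/def2-SVP//B3LYP-D3(BJ)/def2-SVP moves the barrier, counted from the separated molecules, by 0.8 kcal/mol: the two values count as about the same. For the first of the three basis sets, in electronic energy in the gas phase, the change from B3LYP-D3(BJ)/def2-SVP to M06-2X/6-31G(d)//B3LYP-D3(BJ)/def2-SVP raises the barrier, counted from the separated molecules, by 1.8 kcal/mol. For the second, in electronic energy in the gas phase, the change from B3LYP-D3(BJ)/def2-SVP to M06-2X/6-311+G(d,p)//B3LYP-D3(BJ)/def2-SVP raises the barrier, counted from the separated molecules, by 3.5 kcal/mol. For the third, in electronic energy in the gas phase, the change from B3LYP-D3(BJ)/def2-SVP to M06-2X/def2-TZVP//B3LYP-D3(BJ)/def2-SVP raises the barrier, counted from the separated molecules, by 5.4 kcal/mol. For the remaining single point, in electronic energy in the gas phase, the change from B3LYP-D3(BJ)/def2-SVP to ωB97X-D/6-311+G(d,p)//B3LYP-D3(BJ)/def2-SVP raises the barrier, counted from the separated molecules, by 4.2 kcal/mol.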